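I start with the bonds: in `C[C:7]1=[C:1](C2CCC2)[CH2:8][O:9][S@:5](=O)[CH2:6]1>>C[C:7]([C:1](C1CCC1)=[CH2:8])=[CH2:6].O=[S:5]=[O:9]`, C6-S5 and C8-O9 have to break, and no new bond joins atoms that were apart. As drawn, from left to right, this step is a retro-hetero-Diels-Alder loss of sulfur dioxide from a sultine to a diene. The reactant has a six-membered ring as drawn, running through C7, C1, C8, O9, S5 and C6. C7 carries the methyl group. C1 carries the four-membered carbon ring. S5 carries an oxygen outside the ring.

What happens to the bonds that stay? I go through them one at a time. C7-C1 drops to a single bond. C6-C7 rises to a double bond. C1-C8 rises to a double bond. O9-S5 rises to a double bond. That leaves the diene and sulfur dioxide. At the saddle point the reacting atoms form a ring of six atoms, exo.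

Now the level. The saddle point and the minima on both sides were optimised at B3LYP-D3(BJ)/def2-SVP, in the gas phase. Every other level is a single point on those geometries. How high is the barrier at the geometry's own level? How far does the number differ at the other levels? The setting, unless another is named: electronic energy, B3LYP-D3(BJ)/def2-SVP, the gas phase, with a barrier measured from the reactant at its lowest located minimum. The step carries a barrier that comes to 20.3 kcal/mol above the reactant at its lowest located minimum, in electronic energy at B3LYP-D3(BJ)/def2-SVP in the gas phase. I note a reaction energy of 15.3 kcal/mol between the separate, relaxed molecules of the two sides, in electronic energy at B3LYP-D3(BJ)/def2-SVP in the gas phase as well.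

I commit to an order: one functional after another, then one basis set after another. The basis set stays for the next single point, and the functional changes to B3LYP/def2-SVP. This single point gives the step a barrier that comes to 20.8 kcal/mol above the reactant at its lowest located minimum, in electronic energy at B3LYP/def2-SVP//B3LYP-D3(BJ)/def2-SVP in the gas phase. Beside it I write down a reaction energy of 8.7 kcal/mol between the separate, relaxed molecules of the two sides, in electronic energy at B3LYP/def2-SVP//B3LYP-D3(BJ)/def2-SVP in the gas phase. Going from B3LYP-D3(BJ)/def2-SVP to B3LYP/def2-SVP//B3LYP-D3(BJ)/def2-SVP, in electronic energy in the gas phase, moves the barrier, counted from the reactant at its lowest located minimum, by 0.5 kcal/mol: the two values count as about the same.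

Now I return to the functional of the geometry's own level and change the basis set, which brings me to B3LYP-D3(BJ)/6-31G(d). This single point gives the step a barrier that comes to 19.4 kcal/mol above the reactant at its lowest located minimum, in electronic energy at B3LYP-D3(BJ)/6-31G(d)//B3LYP-D3(BJ)/def2-SVP in the gas phase. Beside it I write down a reaction energy of 13.8 kcal/mol between the separate, relaxed molecules of the two sides, in electronic energy at B3LYP-D3(BJ)/6-31G(d)//B3LYP-D3(BJ)/def2-SVP in the gas phase. Going from B3LYP-D3(BJ)/def2-SVP to B3LYP-D3(BJ)/6-31G(d)//B3LYP-D3(BJ)/def2-SVP, in electronic energy in the gas phase, moves the barrier, counted from the reactant at its lowest located minimum, by 0.9 kcal/mol: the two values count as about the same. Outside that comparison, ωB97M-V/def2-TZVP, which benchmarks usually find more accurate, gives this step a reaction energy of +8.6 kcal/mol on the same geometries. ωB97M-V/def2-TZVP also gives this step a barrier of 25.8 kcal/mol, though it may overshoot there.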